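`[CH:1]#[N+:8][CH2-:6].CCS[CH:9]=[CH2:2]>>CCS[C@H:9]1[CH:1]=[N:8][CH2:6][CH2:2]1`

`C[C:1]#[N+:8][CH2-:6].CCS[CH:9]=[CH2:2]>>CCS[C@H:9]1[C:1](C)=[N:8][CH2:6][CH2:2]1`

Read from left to right, both reactions drawn here are of one class: each is a 1,3-dipolar cycloaddition of a nitrile ylide to an alkene.

One change between the two drawings: C1 carries a hydrogen in the hydrogen member and a methyl group in the methyl member. That group sits directly on a reacting atom: C1 gains a bond. Everything else is shared. The dipole runs C1, N8, C6: C1 is triple-bonded to the positively charged N8, and C6 is a negatively charged methylene end on N8. The alkene partner is ethyl vinyl sulfide in both members, with the ethylthio group on C9 and C2 as its terminal methylene. Two bonds form, C1-C9 and C6-C2, and C9-C2 drops to a single bond. No bond breaks as drawn. The carbon-nitrogen triple bond of the ylide is drawn as a double bond in the products. Each product is a cyclic imine, a five-membered ring of C1, N8, C6, C2 and C9; in the methyl member's product the imine carbon C1 bears the methyl group.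

One set of geometries, from B3LYP-D3(BJ)/def2-SVP, serves both levels; electronic energy and the gas phase apply to every barrier here; either member's barrier starts from the separated molecules; at 1.0 kcal/mol or less a gap counts as too close to call.

At M06-2X/def2-TZVP one finds a barrier of 6.9 kcal/mol for the hydrogen member and of 4.5 kcal/mol for the methyl member; between the two lies a gap of 2.4 kcal/mol, the methyl member being the lower.

At ωB97M-V/def2-TZVP, the hydrogen member has a barrier of 6.6 kcal/mol and the methyl member one of 4.2 kcal/mol; the gap is 2.4 kcal/mol, and the lower barrier is the methyl member's.

The barriers move by -0.3 kcal/mol for the hydrogen member and by -0.3 kcal/mol for the methyl member between M06-2X/def2-TZVP and ωB97M-V/def2-TZVP; the gap, the methyl member's barrier less the hydrogen member's, stays at -2.4 kcal/mol: unchanged to the tenth.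

Across 72 counted pairs of 93 reactions in this class, the median size of a barrier's move is 0.3 kcal/mol, that of a gap's move 0.2 kcal/mol; 0.4 kcal/mol or less is the move of eight gaps in ten; among the 62 pairs with a called gap at M06-2X/def2-TZVP the order is the same at ωB97M-V/def2-TZVP for 59, the other way round for none and too close to call for 3; this pair is among those counted.

If a further pair of this class is in question, the gap at M06-2X/def2-TZVP stands for the gap at ωB97M-V/def2-TZVP, give or take 0.4 kcal/mol in eight cases of ten; the barriers themselves move somewhat further: 0.3 kcal/mol in the median against 0.2 kcal/mol, less than twice as far; none of these numbers says how accurate either level is.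

This pair's own move of the gap, 0.0 kcal/mol, lies within the 0.4 kcal/mol that covers eight cases of ten; the methyl member has the lower barrier at M06-2X/def2-TZVP and at ωB97M-V/def2-TZVP alike: the order holds.

How often such an estimate holds was counted on some computed cases of the class; for further cases it may hold less often.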